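Look at this reaction with me: `CO[C:8]1=[N:4][C@H:7](c2cccc(C#N)c2)[CH2:1]1>>CO[C:8](/[N:4]=[CH:7]/c1cccc(C#N)c1)=[CH2:1]`. C1-C7 breaks. C1-C8 rises to a double bond. N4-C7 rises to a double bond. C8-N4 drops to a single bond. Those four entries are the whole bond change, and no bond forms between two atoms that were apart in the reactant.

What do you start from? The reactant, `CO[C:8]1=[N:4][C@H:7](c2cccc(C#N)c2)[CH2:1]1`, is a four-membered ring of three carbons and one nitrogen. Walk round it with me. C8 carries the methoxy group and is doubly bonded to N4. N4 is singly bonded to C7. C7 carries one hydrogen and an aryl ring with a cyano group in the meta position. C1 is a methylene group, and its single bonds to C7 and C8 close the ring.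

And where do you end up? The product, `[CH2:1]=[C:8](/[N:4]=[CH:7]/c1cccc(C#N)c1)OC`, is an open chain that runs from C1 through C8 and N4 to C7. C1 is now a terminal methylene group, doubly bonded to C8. C8 still carries the methoxy group, and C7 still carries its hydrogen and the aryl ring. C7 is a stereocentre as drawn in the reactant; in the product it has three neighbours, and that stereocentre is gone.

How many electron pairs have to be moved? Two: the pair of the ring single bond between C1 and C7 and the second pair between C8 and N4 become the second pairs between C1 and C8 and between N4 and C7.

How high is the barrier to this ring opening? No structure was relaxed in a solvent: each number there rests on single points at the gas-phase geometries and is set against the gas phase; energies are electronic, at B3LYP-D3(BJ)/def2-SVP, the barrier counted from the minimum at the reactant end of the path; 0.5 kcal/mol or less counts as about the same. This ring opening comes with a barrier of 29.4 kcal/mol in the gas phase. In the conductor-like model acetonitrile raises the barrier by 0.8 kcal/mol and toluene raises it by 0.4 kcal/mol: the second counts as about the same as in the gas phase. In SMD acetonitrile raises the barrier by 1.6 kcal/mol and toluene raises it by 1.1 kcal/mol. For acetonitrile SMD leaves the barrier 0.8 kcal/mol above the conductor-like model's, the larger of the two gaps between the models. Now return to the four ring atoms of the reactant. The charges are IAO charges. The labelled atoms are the methylene carbon C1, the ring carbon C7 that bears the aryl ring, the ring nitrogen N4 and the ring carbon C8 that bears the methoxy group; at them C1-C7 breaks, C1-C8 rises to a double bond, N4-C7 rises to a double bond, and C8-N4 drops to a single bond. At the transition state the labelled atoms bear about as much charge, signs aside, as at the reactant end of the path. In every 100 steps computed alike whose labelled atoms bear about as much charge, signs aside, at the transition state, acetonitrile in the conductor-like model lowers the barrier in 48, raises it in 17 and leaves it about the same in 35: this step belongs to the 17 with the higher barrier; in SMD acetonitrile raises this step's barrier.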